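Bonds to make and break, reading `CS[C:6](=[S:2])[O:3][c:5]1ccccc1-c1ccc(Cl)cc1>>CS[C:6]([S:2][c:5]1ccccc1-c1ccc(Cl)cc1)=[O:3]`: C5-S2 is new on the product side, and C5-O3 is gone.

The step drawn here, read from left to right, is a 1,3 shift of an aryl group from oxygen to sulfur in O-aryl thiono compounds.

Left-hand molecule: a dithiocarbonate with C6 as its central carbon. C6 has three partners: a sulfur bearing a methyl group, S2 through a double bond, and O3 through a single bond. O3 is the link atom here, bonded to both C6 and C5, whereas S2 is terminal, with C6 as its one partner. C5 is a carbon of a benzene ring and carries no hydrogen. The ring carbon right next to C5 holds a second benzene ring, joined by a single bond between the two rings, and this outer ring has a chlorine para to that link.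

Right-hand molecule: an isomer of the reactant, and again a dithiocarbonate around C6. The roles of the two atoms O3 and S2 are swapped. S2 is now the link atom, bonded to both C6 and C5, and O3 is terminal, with C6 as its one partner. Around C6, O3-C6 rises to a double bond and C6-S2 drops to a single bond. The reacting ring carbon C5 now has sulfur as its partner outside the ring, and the chlorophenyl group stands on the neighbouring ring carbon.

A reaction energy is the difference between the reactant and the product, each at its lowest located minimum; the geometries come from B3LYP-D3(BJ)/def2-SVP and stay the same at both levels; all energies are electronic energies in the gas phase.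

At M06-2X/def2-TZVP this step's reaction energy is -12.4 kcal/mol; at ωB97M-V/def2-TZVP it is -13.8 kcal/mol: the reaction energy shifts by -1.4 kcal/mol.

In this class, with 253 steps counted, the shift has a median of -1.2 kcal/mol, eight of ten from -1.5 kcal/mol to -1.1 kcal/mol; among those counted, this step lies inside that span.

On a further step of the class, take 1.2 kcal/mol off its reaction energy at M06-2X/def2-TZVP to estimate the one at ωB97M-V/def2-TZVP, with a margin of 0.3 kcal/mol (how far that span reaches from its median); the margin is on the shift between the two levels alone, not on how accurate either level is.

This step by the rule: -12.4 kcal/mol less 1.2 kcal/mol comes to -13.6 kcal/mol; the calculation at ωB97M-V/def2-TZVP has -13.8 kcal/mol; the difference, 0.2 kcal/mol, is inside the margin; taken over unchanged, the value at M06-2X/def2-TZVP would lie 1.4 kcal/mol from the one at ωB97M-V/def2-TZVP.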